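The task is to follow the step `CC1(c2cccnc2)C[C:8](=[O+:5][O-:9])C1>>CC1(c2cccnc2)C[C:8]2(C1)[O:5][O:9]2` along its path from the reactant end to the product end, and to give its barrier and its reaction energy.

As drawn, from left to right, this step is a closure of a carbonyl oxide to a dioxirane.

At the reactant end the molecule is `CC1(c2cccnc2)C[C:8](=[O+:5][O-:9])C1`. It contains a four-membered carbon ring. One carbon of that ring carries a methyl group and a pyridine ring, and these two groups are drawn alike on both sides of the reaction. The carbon across the ring from them is C8, the reacting centre. C8 has three neighbours: two methylene carbons of the ring and O5, to which it is joined by a double bond. O5 bears a formal positive charge and is bonded onward to O9, a terminal oxygen with a formal negative charge.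

The product is `CC1(c2cccnc2)C[C:8]2(C1)[O:5][O:9]2`. It contains a three-membered ring of one carbon and two oxygens, and that ring shares a single carbon atom with the four-membered ring. The shared atom is C8, which has four neighbours there: the two methylene carbons, O5 and O9. The product carries no formal charges. As drawn, C8-O9 is the new bond, and C8-O5 drops to a single bond. The two oxygens are bonded to each other on both sides.

Energies and bond orders now enter. For all that comes, energies are given in electronic energy at B3LYP-D3(BJ)/def2-SVP in the gas phase and a barrier is counted from the minimum at the reactant end of the path, unless something else is named. Bond orders are Wiberg bond orders in the IAO basis and charges are IAO charges.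

Where does the transition state lie? The transition state is reached at 7% of the stretch of the path in which the bonds change. Along the path the bonds change in one stage.

The atoms to watch are C8 and O9. 7% into the stretch of the path in which the bonds change, the electronic energy at B3LYP-D3(BJ)/def2-SVP in the gas phase stands at 20.5 kcal/mol above the minimum at the reactant end of the path; C8-O9 is 1.97 Å long (bond order 0.37).

How high is the climb? The climb comes out as a barrier that comes to 20.5 kcal/mol in electronic energy above the minimum at the reactant end of the path at B3LYP-D3(BJ)/def2-SVP in the gas phase. Beside it stands a barrier that comes to 17.9 kcal/mol in electronic energy above the minimum at the reactant end of the path at ωB97M-V/def2-TZVP//B3LYP-D3(BJ)/def2-SVP in the gas phase.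

How far has the forming bond come at the transition state? At the transition state the forming bond stands at 12% of its change in bond order; under 40% counts as early and over 60% as late, so it is early; the per cent of the stretch measures something else, the place on the way.

Where has C8-O9 made half of its change? C8-O9 has made half of its change by 40% of the stretch of the path in which the bonds change.

The next look goes again to C8 and O9. 99% into the stretch of the path in which the bonds change, the electronic energy at B3LYP-D3(BJ)/def2-SVP in the gas phase stands at 7.5 kcal/mol below the minimum at the reactant end of the path; C8-O9 is 1.46 Å long (bond order 0.90). From the point at 99% of that stretch the energy has 14.6 kcal/mol yet to fall to the minimum at the product end of the path. The calculation gives a reaction energy that comes to -22.1 kcal/mol in electronic energy between the minima at the two ends of the path at B3LYP-D3(BJ)/def2-SVP in the gas phase.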